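Let us put the step on the board and see which groups sit where: `C1CC1[C:4](C1CC1)=[S+:2][O-:5].FC(F)(F)[C:3]#[CH:6]>>FC(F)(F)[C:3]1=[CH:6][O:5][S:2][C:4]1(C1CC1)C1CC1`. C4 carries two cyclopropyl rings and a double bond to S2, and S2 carries O5. C3 bears the trifluoromethyl group, and C6 bears the lone alkyne hydrogen.

As drawn, from left to right, this step is a 1,3-dipolar cycloaddition of a sulfine (a thiocarbonyl oxide) to an alkyne.

Two bonds form, C4-C3 and O5-C6. C4-S2 drops to a single bond, C3-C6 drops to a double bond, and the product holds a five-membered ring.

What height do we get from structures alone? The forecaster reasoned that the trifluoromethyl group would pull electron density out of the alkyne. It thought the approach of C4 to C3 would be hampered by the groups on both carbons. It argued that the linear alkyne would have to bend, which would add to the barrier. And the energy of the whole step? The forecaster reasoned that two new single bonds would replace weaker parts of the multiple bonds. It thought the sulfur-oxygen single bond would be a weak one. It expected that bond and the cost at C4 to temper the energy released.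

Now we need a convention: unless something else is named, an energy here is an electronic energy at ωB97M-V/def2-TZVP on geometries from B3LYP-D3(BJ)/def2-SVP in the gas phase, and a barrier is counted from the separated molecules. For the saddle point, the calculation finds a barrier of 18.7 kcal/mol in electronic energy above the separated molecules at ωB97M-V/def2-TZVP//B3LYP-D3(BJ)/def2-SVP in the gas phase.

The blind forecast of 23.0 kcal/mol for the barrier in electronic energy above the separated molecules at ωB97M-V/def2-TZVP//B3LYP-D3(BJ)/def2-SVP in the gas phase was 4.3 kcal/mol too high.

Let us walk through the kinds of energy. We start with a barrier of 19.5 kcal/mol in electronic energy with zero-point energy above the separated molecules at ωB97M-V/def2-TZVP//B3LYP-D3(BJ)/def2-SVP in the gas phase. Next on the board goes a barrier of 19.0 kcal/mol in enthalpy above the separated molecules at ωB97M-V/def2-TZVP//B3LYP-D3(BJ)/def2-SVP in the gas phase. Then we write a barrier of 31.9 kcal/mol in free energy (harmonic, 1 atm) above the separated molecules at ωB97M-V/def2-TZVP//B3LYP-D3(BJ)/def2-SVP in the gas phase. Handling the low modes differently brings us to a barrier of 32.8 kcal/mol in free energy (low modes after Grimme, 1 atm) above the separated molecules at ωB97M-V/def2-TZVP//B3LYP-D3(BJ)/def2-SVP in the gas phase.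

For dissolved molecules, the standard state of a free energy is a fixed molar concentration of each species, where a gas is referred to a fixed pressure.

With that convention we have a barrier of 30.0 kcal/mol in free energy (harmonic, 1 M) above the separated molecules at ωB97M-V/def2-TZVP//B3LYP-D3(BJ)/def2-SVP in the gas phase. Its counterpart for the low modes is a barrier of 30.9 kcal/mol in free energy (low modes after Grimme, 1 M) above the separated molecules at ωB97M-V/def2-TZVP//B3LYP-D3(BJ)/def2-SVP in the gas phase.

Now we keep the geometries and change the method. On the geometries optimised at B3LYP-D3(BJ)/def2-SVP, the saddle point's and those of the minima on both sides, the barrier in electronic energy above the separated molecules in the gas phase comes to 8.0 kcal/mol at B3LYP-D3(BJ)/def2-SVP, 7.7 kcal/mol at B3LYP-D3(BJ)/6-31G(d), 19.6 kcal/mol at M06-2X/def2-TZVP, 8.0 kcal/mol at PBE0-D3(BJ)/def2-SVP and 18.7 kcal/mol at ωB97M-V/def2-TZVP.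

We can read these one at a time against the level of the geometries. Going from B3LYP-D3(BJ)/def2-SVP to B3LYP-D3(BJ)/6-31G(d)//B3LYP-D3(BJ)/def2-SVP, in electronic energy in the gas phase, moves the barrier, counted from the separated molecules, by 0.4 kcal/mol, which counts as about the same. Next, going from B3LYP-D3(BJ)/def2-SVP to PBE0-D3(BJ)/def2-SVP//B3LYP-D3(BJ)/def2-SVP, in electronic energy in the gas phase, moves the barrier, counted from the separated molecules, by 0.0 kcal/mol, which counts as about the same. Then, going from B3LYP-D3(BJ)/def2-SVP to M06-2X/def2-TZVP//B3LYP-D3(BJ)/def2-SVP, in electronic energy in the gas phase, raises the barrier, counted from the separated molecules, by 11.6 kcal/mol.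

Where does the step lead? We note a reaction energy in electronic energy between the minima at the two ends of the path at ωB97M-V/def2-TZVP//B3LYP-D3(BJ)/def2-SVP in the gas phase that comes to -48.3 kcal/mol. We also have a reaction energy in electronic energy between the minima at the two ends of the path at B3LYP-D3(BJ)/def2-SVP in the gas phase that comes to -55.2 kcal/mol. The last entry is a reaction energy in electronic energy between the separate, relaxed molecules of the two sides at ωB97M-V/def2-TZVP//B3LYP-D3(BJ)/def2-SVP in the gas phase that comes to -55.8 kcal/mol.

The blind forecast of -29.0 kcal/mol for the reaction energy in electronic energy between the separate, relaxed molecules of the two sides at ωB97M-V/def2-TZVP//B3LYP-D3(BJ)/def2-SVP in the gas phase was 26.8 kcal/mol too high.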